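`CC(=O)/[CH:3]=[N+:4](/C)[O-:5].FC(F)(F)[C:8]#[CH:2]>>CC(=O)[C@@H:3]1[N:4](C)[O:5][CH:2]=[C:8]1C(F)(F)F`

`CC/[CH:3]=[N+:4](/C)[O-:5].FC(F)(F)[C:8]#[CH:2]>>CC[C@@H:3]1[N:4](C)[O:5][CH:2]=[C:8]1C(F)(F)F`

The two reactions drawn here belong to one class: read from left to right, each is a 1,3-dipolar cycloaddition of a nitrone to an alkyne.

One change separates the two drawings: the group on C3 is an acetyl group in the acetyl member and an ethyl group in the ethyl member. The acetyl group is bonded to C3 through its carbonyl carbon, the ethyl group through its methylene carbon. C3 gains a bond in the cycloaddition, so the changed group sits directly on a reacting atom.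

Each nitrone has C3 double-bonded to N4. N4 carries a methyl group, a formal positive charge and O5, which has a formal negative charge. C3 also bears one hydrogen. The alkyne partner is the same in both members: C2 is its terminal carbon with one hydrogen, and C8 bears the trifluoromethyl group.

In both members, C3-C8 forms and O5-C2 forms. C3-N4 drops to a single bond, and C8-C2 drops to a double bond. The products are five-membered rings running C3, N4, O5, C2, C8, with N4 and O5 now neutral. The ring double bond lies between C2 and C8, the trifluoromethyl group stays on C8, and C3 is a stereocentre bearing the acetyl group in one product and the ethyl group in the other.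

A barrier means, for both members, the height above the separated molecules; no structure is optimised anew for either level: the geometries are those of B3LYP-D3(BJ)/def2-SVP; the numbers compared are electronic energies in the gas phase; a gap is called only where it is larger than 1.0 kcal/mol.

For the acetyl member the barrier at B3LYP-D3(BJ)/def2-SVP is 4.8 kcal/mol, for the ethyl member it is 2.3 kcal/mol; the gap is 2.5 kcal/mol, and the lower barrier is the ethyl member's.

At B3LYP-D3(BJ)/def2-TZVP, the acetyl member has a barrier of 10.0 kcal/mol and the ethyl member one of 7.5 kcal/mol; the ethyl member's is the lower by 2.5 kcal/mol.

The barriers move by +5.2 kcal/mol for the acetyl member and by +5.2 kcal/mol for the ethyl member between B3LYP-D3(BJ)/def2-SVP and B3LYP-D3(BJ)/def2-TZVP: taken as the ethyl member's barrier less the acetyl member's, the gap is -2.5 kcal/mol before the change and after, no move to the tenth.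

Among 266 counted pairs that 274 reactions of the class form, by size, the median move is 4.9 kcal/mol for a barrier and 0.4 kcal/mol for a gap, and eight gaps of ten move by 0.8 kcal/mol or less; of the 183 pairs whose gap is called at B3LYP-D3(BJ)/def2-SVP, the order is kept at B3LYP-D3(BJ)/def2-TZVP by 165, turned round by none and too close to call for 18; the count holds this pair too.

When a further pair of the class is taken up, the gap at B3LYP-D3(BJ)/def2-SVP carries over to B3LYP-D3(BJ)/def2-TZVP as it is, within 0.8 kcal/mol in eight cases of ten; a single barrier is another matter: its median move, 4.9 kcal/mol, is at least twice the gap's, 0.4 kcal/mol; these numbers leave aside how near either level comes to the truth.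

For this pair the gap's move is 0.0 kcal/mol: within the 0.8 kcal/mol of eight in ten; and the order stands: the lower barrier is the ethyl member's at B3LYP-D3(BJ)/def2-SVP and at B3LYP-D3(BJ)/def2-TZVP.

How often such an estimate holds was counted on some computed cases of the class; for further cases it may hold less often.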